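Start with a ring of five atoms: at the saddle point of `C/[CH:4]=[N+:7](/C)[O-:6].c1cncc(C[C:1]#[CH:5])c1>>C[C@@H:4]1[N:7](C)[O:6][C:1](Cc2cccnc2)=[CH:5]1`, the reacting atoms C4, N7, O6, C1 and C5 form that ring.

As drawn, from left to right, this step is a 1,3-dipolar cycloaddition of a nitrone to an alkyne.

What can you read off the drawing? On the left, C4 carries a double bond to N7, N7 carries the positive charge, and O6, attached to N7, carries the negative one. In the other molecule, C1 and C5 share a triple bond; C5 bears a hydrogen, and C1 bears the methylene group that leads to the pyridine ring. Which bonds have to form? C4-C5 forms, and O6-C1 forms. C4-N7 drops to a single bond, and the triple bond between C5 and C1 stands as a double bond on the right.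

Where do the structures of the calculation come from? The saddle point and the minima on both sides were optimised at B3LYP-D3(BJ)/def2-SVP, and each other level you meet today is a single point on those geometries. Two questions are open. How high is the barrier at each level, and what is the reaction energy there? And how large is the shift in the barrier against the level of the geometries?

One convention before any number: unless the sentence names something else, read every energy as electronic energy at B3LYP-D3(BJ)/def2-SVP in the gas phase and every barrier as measured from the separated molecules.

Take the level of the geometries to begin with. For this saddle point, the calculation finds a 5.5 kcal/mol barrier above the separated molecules, in electronic energy at B3LYP-D3(BJ)/def2-SVP in the gas phase. Between the two sides of the step it finds a -51.8 kcal/mol reaction energy between the separate, relaxed molecules of the two sides, in electronic energy at B3LYP-D3(BJ)/def2-SVP in the gas phase.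

Now go from one basis set to another: what does B3LYP-D3(BJ)/def2-TZVP give you? On the same saddle point you get an 11.5 kcal/mol barrier above the separated molecules, in electronic energy at B3LYP-D3(BJ)/def2-TZVP//B3LYP-D3(BJ)/def2-SVP in the gas phase. For the two sides you get a -43.7 kcal/mol reaction energy between the separate, relaxed molecules of the two sides, in electronic energy at B3LYP-D3(BJ)/def2-TZVP//B3LYP-D3(BJ)/def2-SVP in the gas phase. Set against B3LYP-D3(BJ)/def2-SVP, B3LYP-D3(BJ)/def2-TZVP//B3LYP-D3(BJ)/def2-SVP raises the barrier, counted from the separated molecules, by 6.0 kcal/mol; both barriers are in electronic energy in the gas phase.

And M06-2X/6-311+G(d,p), with its own functional and its own basis set? This single point yields an 11.0 kcal/mol barrier above the separated molecules, in electronic energy at M06-2X/6-311+G(d,p)//B3LYP-D3(BJ)/def2-SVP in the gas phase. The two sides of the step are separated by a -50.3 kcal/mol reaction energy between the separate, relaxed molecules of the two sides, in electronic energy at M06-2X/6-311+G(d,p)//B3LYP-D3(BJ)/def2-SVP in the gas phase. Set against B3LYP-D3(BJ)/def2-SVP, M06-2X/6-311+G(d,p)//B3LYP-D3(BJ)/def2-SVP raises the barrier, counted from the separated molecules, by 5.5 kcal/mol; both barriers are in electronic energy in the gas phase.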